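Two bonds to make in `CC[N:8]=[N+:4]=[N-:3].O=S(=O)(c1ccc(Cl)cc1)[C:6]#[N:5]>>CC[n:8]1[n:4][n:3][n:5][c:6]1S(=O)(=O)c1ccc(Cl)cc1`: N8-C6 and N3-N5. Nothing is drawn as breaking. N8 is the ethyl-bearing end of the azide `CC[N:8]=[N+:4]=[N-:3]`, N3 is its terminal nitrogen, and N4 sits between them. On the other partner, C6 and N5 are the carbon and the nitrogen of the cyano group. So N8 lands on the carbon, N3 lands on the nitrogen, and the azide adds across the cyano group. The drawn product `CCn1nnnc1S(=O)(=O)c1ccc(Cl)cc1` has a five-membered ring of four nitrogens and one carbon, with the ethyl group on a ring nitrogen and the sulfonyl group on the ring carbon.

Now the one change. The cyano partner comes in two versions, `[N:5]#[C:6]S(=O)(=O)c1ccc(Cl)cc1` and `CS(=O)(=O)[C:6]#[N:5]`. Sulfur carries either a 4-chlorophenyl group or a methyl group, and nothing else differs, azide included. Where is that relative to the reacting atoms? Sulfur is bonded to C6, an atom that gains a bond, and the varied group is bonded to sulfur. So sulfur stands between the varied group and C6.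

Two open questions for myself: what does the swap do to the barrier, and does anything differ between the two transition states?

For the energies, here the level is ωB97M-V/def2-TZVP//B3LYP-D3(BJ)/def2-SVP in the gas phase, energies are told in electronic energy and a barrier is measured from the separated molecules, save where something else is named. Across the pair, from the 4-chlorophenyl member to the methyl member the barrier in electronic energy above the separated molecules at ωB97M-V/def2-TZVP//B3LYP-D3(BJ)/def2-SVP in the gas phase goes down by 1.3 kcal/mol, from 14.3 kcal/mol to 13.0 kcal/mol.

Now the two saddle points, side by side. Bond orders are Wiberg bond orders in the IAO basis and charges are IAO charges, at B3LYP-D3(BJ)/def2-SVP. The transition state is early in both members. The varied group hangs off sulfur, and sulfur hangs off C6. The bond to ask about next is N8-C6, then the charges on the four atoms that make the new bonds. How do the two members compare there? The two members are about the same in the N8-C6 distance, the charge on N8, the charge on N3, the charge on C6 and the charge on N5, all at the transition state.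

Then N3-N5, the other new bond, with N8-C6 beside it for the record. The calculation has lengths of 1.86 Å for N8-C6 and 2.33 Å for N3-N5 at the transition state of the 4-chlorophenyl member, next to lengths of 1.85 Å for N8-C6 and 2.36 Å for N3-N5 at the transition state of the methyl member.

Where does each step end? Both products carry the new ring, with the varied group still on sulfur. The reaction energy in electronic energy between the separate, relaxed molecules of the two sides at ωB97M-V/def2-TZVP//B3LYP-D3(BJ)/def2-SVP in the gas phase for the 4-chlorophenyl member, -43.0 kcal/mol, is higher than that for the methyl member, -44.1 kcal/mol.

Then the barriers once again, for a look at how they hang on the method: the barrier in electronic energy above the separated molecules at B3LYP-D3(BJ)/def2-SVP in the gas phase for the 4-chlorophenyl member, 5.7 kcal/mol, is higher than that for the methyl member, 4.3 kcal/mol.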